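I begin with what is drawn. The hydroxy member is `C[C:6](=[CH:2]/O)/[C:5](O)=[CH:4]\C` and the methyl member is `C/[CH:2]=[C:6](C)\[C:5](O)=[CH:4]/C`. Each is an open chain with four reacting carbons: C2, C6, C5, C4. C6 carries a methyl group and C5 a hydroxy group in both. C4 carries a methyl group in both. The one change is the group on C2, a hydroxy group in one member and a methyl group in the other. C2 is an atom that gains a bond, so the change sits directly on a reacting atom.

Now the bonds. C2-C4 forms and closes a ring of four atoms. C5-C4 drops to a single bond. C6-C2 drops to a single bond. C5-C6 rises to a double bond. The products are `CC1=C(O)[C@H](C)[C@H]1O` and `CC1=C(O)C(C)C1C`.

What would one expect from the structures alone? The forecaster reasoned that an oxygen lone pair on C2 could donate into the forming bond as that terminus twists. It thought that a methyl group should offer no such help to the transition state. The forecaster argued that oxygen should sit better on a saturated ring carbon than on an alkene carbon, and that a product pulled down would pull the transition state down with it. It reasoned that closure would cost some conjugation of the oxygen with the diene, but it expected the two gains to outweigh that cost. The hydroxy member was expected to have the lower barrier, by a stated margin.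

Now I need energies, and I fix the convention before I use one: unless something else is named, an energy here is an electronic energy at B3LYP-D3/TZVP in the gas phase, and a barrier is counted from the reactant as the data set optimised it on its own. The energies are the RGD1 data set's own, at B3LYP-D3/TZVP; the set assigned each saddle point to its reaction with a trained classifier and reports no path followed from any of them at a DFT level; bond orders and charges are ours, at B3LYP-D3(BJ)/def2-SVP on the data set's geometries.

On the two barriers side by side: the blind forecast that the hydroxy member would have the lower barrier does not hold: the barrier in electronic energy at B3LYP-D3/TZVP in the gas phase (above the reactant as the data set optimised it on its own) for the hydroxy member, 50.6 kcal/mol, is higher than that for the methyl member, 48.8 kcal/mol. The calculation gives the difference directly: the barrier in electronic energy at B3LYP-D3/TZVP in the gas phase (above the reactant as the data set optimised it on its own) of the hydroxy member lies 1.8 kcal/mol above that of the methyl member. On the size of the gap: the blind forecast of 3.0 kcal/mol for the gap by which the hydroxy member would lie below the other, both barriers taken in electronic energy at B3LYP-D3/TZVP in the gas phase (above the reactant as the data set optimised it on its own), came out 4.8 kcal/mol too large.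

Next I ask where each step comes out in energy. The calculation finds that the reaction energy in electronic energy at B3LYP-D3/TZVP in the gas phase (between the molecules of the two sides, each as the data set optimised it on its own) for the methyl member, 7.6 kcal/mol, and that for the hydroxy member, 7.4 kcal/mol, are about the same. On the position of the saddle point, the transition state is central in both members.

Then the charges on the two atoms that join. A word on what they are: the charges are IAO charges and the bond orders are of Wiberg's kind, in the IAO basis, at B3LYP-D3(BJ)/def2-SVP on the data set's geometries. The changed group stands on C2. I take that atom before its partner. The calculation finds that the charge on C2 at the transition state of the methyl member, -0.07 e, is more negative than that at the transition state of the hydroxy member, 0.10 e. The other terminus, C4, has the same methyl group in both members, and there the charge on C4 at the transition state of the hydroxy member, -0.21 e, is more negative than that at the transition state of the methyl member, -0.18 e.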